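The two partners carry their groups on or next to the reacting atoms in `C=C/[CH:8]=[N+:5](\C)[CH2-:7].CO[CH:9]=[CH2:2]>>C=C[C@H:8]1[N:5](C)[CH2:7][C@H:9](OC)[CH2:2]1`. As drawn, from left to right, this step is a 1,3-dipolar cycloaddition of an azomethine ylide to an alkene.

Which atoms make up the ylide `C=C/[CH:8]=[N+:5](\C)[CH2-:7]`? Its three-atom chain runs C8, N5, C7. C8 carries one hydrogen and a vinyl group and is joined to N5 by a double bond. N5 carries a methyl group and the formal positive charge. C7 is a methylene carbon with the formal negative charge.

What sits on the alkene `CO[CH:9]=[CH2:2]`? C9 carries one hydrogen and a methoxy group, bonded to it through oxygen. C2 is a methylene end, joined to C9 by the double bond.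

Which bonds change? Two bonds form: C8-C2 and C7-C9. C8-N5 drops to a single bond, and C2-C9 drops to a single bond.

What does the product look like? In `C=C[C@H:8]1[N:5](C)[CH2:7][C@H:9](OC)[CH2:2]1`, five atoms make up a ring with N5 as its one nitrogen. C2 lies between C8 and C9, and C7 lies between N5 and C9. C8 and C9 are drawn as stereocentres, and both formal charges are gone.

Barriers are told in electronic energy, at B3LYP-D3(BJ)/def2-SVP; as its zero a barrier has the separated molecules; the structures are the gas-phase ones throughout, and a solvent model is laid on them in single-point calculations.

This step's barrier stands at 2.4 kcal/mol in the gas phase and at 4.2 kcal/mol in a conductor-like polarizable continuum model of acetonitrile, a shift of +1.8 kcal/mol with the change of medium.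

Taking the 112 counted steps of the class together, the shift of the barrier has +2.4 kcal/mol as its median and +1.7 kcal/mol to +3.5 kcal/mol as the span of eight in ten; this step is one of the counted; it lies within that span.

As for a further step of this class, add 2.4 kcal/mol to its barrier in the gas phase to estimate the one in the conductor-like model of acetonitrile; that estimate has a margin of 1.1 kcal/mol, the span's greatest distance from the median; the margin takes up the spread of the shift: how near a continuum model comes to a real solvent is another matter.

This step's barrier by the rule is 2.4 kcal/mol plus 2.4 kcal/mol, which is 4.8 kcal/mol; the barrier computed in the conductor-like model of acetonitrile is 4.2 kcal/mol, so that 0.6 kcal/mol lies between the two, inside the margin; the barrier in the gas phase, left as it is, lies 1.8 kcal/mol from the value computed in the conductor-like model of acetonitrile.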